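Which bonds have to be made and broken in this step, and how high is its barrier?

In `C=[C:4](C/C=C\N)[C:8](O)(O)[OH:5]>>O[C:8](O)=[O:5].C=[CH:4]C/C=C\N` the bond to be made is C4-H5, and the bonds to be broken are O5-H5 and C8-C4. The class of this step gathers steps that start from one molecule, drawn from two public data sets and recomputed at one level, in each of which, as here, a carbon-hydrogen bond forms, a carbon-carbon bond breaks, a hydrogen-oxygen bond breaks and a carbon-oxygen single bond becomes a double bond. Of a structure only the changing bonds, and which of them have an atom in common, decide on membership; 10 non-hydrogen atoms is the largest member's size.

The reactant is an open chain of five carbons with a substituent on its second carbon. C4 is that second carbon: it carries a double bond to a terminal methylene group, a single bond to a second methylene group and a single bond to C8. The second methylene group is attached to a carbon-carbon double bond, drawn cis, and the other end of that double bond carries an amino group. C8 has four single bonds: one to C4 and three to oxygen atoms, each of which bears a hydrogen. O5 is one of these three hydroxyl oxygens, and H5 is its hydrogen. C4 bears no hydrogen in the reactant. In the drawing, H5 is linked to C4 through O5 and C8, three bonds away. No atom in the reactant or in either product carries a formal charge.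

C8-O5 rises to a double bond. At the saddle point, C4, H5, O5 and C8 form a ring of four atoms. In the products, C4 bears the former H5 in the place of C8, and the five-carbon chain is unbranched, with the amino group at one end. C8 bears a double bond to O5 beside two hydroxyl groups: it is the carbon of carbonic acid.

In this class one molecule passes through the saddle point; its barriers here are measured from the minimum at the reactant end of the path, at B3LYP-D3(BJ)/def2-SVP, on that level's own geometries and harmonic frequencies, the gas ideal at 1 atm, 298.15 K. A Gibbs free energy of activation adds to the electronic barrier the changes in zero-point energy, thermal enthalpy and, times minus the temperature, entropy. This step has an electronic barrier of 68.7 kcal/mol; in free energy it stands at 64.0 kcal/mol: a correction of -4.7 kcal/mol. The entropy term alone comes to -0.2 kcal/mol: a single molecule keeps its translation and nearly all its rotation on the way to the saddle point. Over 191 counted steps of the class: a median correction of -5.2 kcal/mol, -6.4 kcal/mol to -3.9 kcal/mol for four in five; this step's correction lies inside that range. On a further step of the class take 5.2 kcal/mol off the electronic barrier and keep a margin of 1.3 kcal/mol: that held in at least four of five counted steps. Here: 63.5 kcal/mol with the median correction, 64.0 kcal/mol by the calculation: 0.5 kcal/mol apart, inside the margin.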